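I start from the frontier orbitals of this step: `[CH:7]#[CH:9].C[S:4][OH:5]>>C[S@:4]([CH:9]=[CH2:7])=[O:5]`. Partner A is `[CH:7]#[CH:9]`, which bears C7 and C9, and partner B is `C[S:4][OH:5]`, which bears S4, O5 and H5. Partner A brings the HOMO of partner A at -8.0 eV at B3LYP-D3(BJ)/def2-SVP and the LUMO of partner A at 1.0 eV at B3LYP-D3(BJ)/def2-SVP. Partner B brings the HOMO of partner B at -6.1 eV at B3LYP-D3(BJ)/def2-SVP and the LUMO of partner B at -0.1 eV at B3LYP-D3(BJ)/def2-SVP.

The step drawn here, read from left to right, is a syn addition of a sulfenic acid to an alkyne over five centres, giving the vinyl sulfoxide.

Now the drawing. Two new bonds have to form, C7-H5 and C9-S4, and O5-H5 has to break. The link between C7 and C9 is drawn triple on the left and double on the right, and S4-O5 goes from single to double. S4 keeps its methyl group and stays joined to O5, and C7 and C9 each carry one hydrogen of their own from the start. That leaves plain questions for a chemist planning this step. Which partner gives electrons? How long are the three bonds at the transition state, and how far has each one come? What does it cost to bend the partners into shape, how high is the barrier, and where does the step end?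

Take the electrons to begin with. Two pairings of filled and empty orbitals are open here, and the gap from the HOMO of partner B to the LUMO of partner A at B3LYP-D3(BJ)/def2-SVP, 7.1 eV, is smaller than the gap from the HOMO of partner A to the LUMO of partner B at B3LYP-D3(BJ)/def2-SVP, 7.9 eV. By bond order is meant the Wiberg bond order in the IAO basis, by charge the IAO charge, at B3LYP-D3(BJ)/def2-SVP. In the calculation, partner B has given up 0.19 e of charge at the transition state, and partner A has taken up 0.19 e of charge at the transition state. Atom by atom, S4 carries 0.33 e on S4 at the reactant end of the path and 0.63 e on S4 at the transition state. C7 carries -0.20 e on C7 at the reactant end of the path and -0.33 e on C7 at the transition state.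

Next, the geometry. The optimised saddle point has 1.49 Å for C7-H5 and 2.35 Å for C9-S4 and 1.13 Å for O5-H5. On the hydrogen's transfer, O5-H5 and C7-H5 are about equally far along at the transition state. For the three bonds as a group, the three forming and breaking bonds have made 38% of their change in bond order on average at the transition state, and the transition state is early. Along the path the bonds change in one stage.

Then the energy. Barriers are counted from the complex of the two partners; unless something else is named they are given in free energy (low modes after Grimme, 1 atm), in the gas phase, at ωB97M-V/def2-TZVP//B3LYP-D3(BJ)/def2-SVP. The climb comes out as an 18.2 kcal/mol barrier at ωB97M-V/def2-TZVP//B3LYP-D3(BJ)/def2-SVP in the gas phase, in free energy (low modes after Grimme, 1 atm), above the complex of the two partners. What about the price of bending each partner? On the separated molecules, the 18.0 kcal/mol of electronic energy to distort partner A, the 15.3 kcal/mol of electronic energy to distort partner B and the electronic interaction energy of -25.7 kcal/mol between them add up to the barrier of 7.6 kcal/mol in electronic energy above the separated molecules at B3LYP-D3(BJ)/def2-SVP in the gas phase. The step ends with a reaction energy of -23.2 kcal/mol at ωB97M-V/def2-TZVP//B3LYP-D3(BJ)/def2-SVP in the gas phase, in free energy (low modes after Grimme, 1 atm), between the minima at the two ends of the path.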